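How close can someone get to this step from the drawn structures alone?

Let us start with what the forecaster could see, and what it could not. It had the structures, the bonds that change, the level and the medium, and it had none of the calculation's numbers. The step as drawn is this: `COC(=O)[C:6]1=[C:3](C(F)F)[N:1](C)[C:9](=[O:10])[C:8]1=[O:4]>>COC(=O)[C:6](/[C:3](C(F)F)=[N:1]/C)=[C:8]=[O:4].[C-:9]#[O+:10]`

As drawn, from left to right, this step is a loss of carbon monoxide from a pyrrole-2,3-dione to an imidoylketene.

Take a patient look at the reactant, `COC(=O)[C:6]1=[C:3](C(F)F)[N:1](C)[C:9](=[O:10])[C:8]1=[O:4]`. Its five-membered ring runs N1, C3, C6, C8, C9 and back to N1. N1 bears a methyl group, C3 bears the difluoromethyl group, and C6 bears the ester group. C8 carries O4 and C9 carries O10. Two bonds break, N1-C9 and C9-C8, and C9 leaves with O10 as carbon monoxide, `[C-]#[O+]`. The four ring atoms left behind open into the chain of `C/[N:1]=[C:3](/[C:6](=[C:8]=[O:4])C(=O)OC)C(F)F`. In that chain N1-C3 rises to a double bond, C6-C3 drops to a single bond, and C8-C6 rises to a double bond, while in the departing carbon monoxide C9-O10 rises to a triple bond.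

Now follow the forecaster's thinking. The forecaster reasoned that a bond between two carbonyl carbons would be the weakest link in the ring. It expected that stretching C9-C8 would let the nitrogen lone pair push into C9 and would give C8 some ketene character. The forecaster argued that partial double-bond character should make N1-C9 resist stretching until the carbon-carbon bond had gone a good way. At the transition state, C9-C8 should then look clearly broken, and N1-C9 should look only modestly lengthened. The forecaster reasoned that the ester and the difluoromethyl group would lower the barrier by stabilising the emerging conjugation. It expected the breaking of an amide bond and a ring carbon-carbon bond in one step to remain costly. The forecaster thought that losing a small gas molecule would reduce the free-energy barrier through entropy. The forecaster judged that the product would not lie strongly downhill, so the transition state should sit roughly midway along the path.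

Now we can turn to the calculation, beginning with the saddle point itself. The optimised structure has a single imaginary frequency of 211i cm-1, and the path has a single stage. Of the stretching of the two breaking bonds in the imaginary mode, N1-C9 makes up 40%, and of the stretching of the two breaking bonds in the imaginary mode, C9-C8 makes up 60%.

Next come the distances. For N1-C9, the path runs from an N1-C9 distance of 1.40 Å at the reactant end of the path to an N1-C9 distance of 2.12 Å at the transition state. The forecast of 1.68 Å for N1-C9 was 0.44 Å too short. The second breaking bond, C9-C8, runs from a C9-C8 distance of 1.56 Å at the reactant end of the path to a C9-C8 distance of 2.26 Å at the transition state. The forecast of 2.05 Å for C9-C8 was 0.21 Å too short.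

Distances are one gauge, and the electrons offer another. Bond orders are Wiberg bond orders in the IAO basis and charges are IAO charges, at B3LYP-D3(BJ)/def2-SVP. The departing carbon C9 carries 0.38 e on C9 at the reactant end of the path and then 0.19 e on C9 at the transition state. Its neighbour C8 carries 0.31 e on C8 at the reactant end of the path and then 0.47 e on C8 at the transition state. Along the remaining chain, the saddle point has an N1-C3 bond order of 1.76, a C8-C6 bond order of 1.41 and a C6-C3 bond order of 1.09. At the two oxygens it has a C9-O10 bond order of 2.35 and a C8-O4 bond order of 2.06. For the two bonds that break, the bond order of N1-C9 at the transition state, 0.28, and that of C9-C8, 0.24, are about the same. The two breaking bonds have made 74% of their change in bond order on average at the transition state. The blind forecast that the transition state would be central does not hold: this is a late transition state.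

That leaves the energies. Energies are given in free energy (harmonic, 1 atm) at ωB97M-V/def2-TZVP//B3LYP-D3(BJ)/def2-SVP in the gas phase and a barrier is counted from the minimum at the reactant end of the path, unless something else is named. For the step as a whole, the calculation has an 18.5 kcal/mol reaction energy between the minima at the two ends of the path, in free energy (harmonic, 1 atm) at ωB97M-V/def2-TZVP//B3LYP-D3(BJ)/def2-SVP in the gas phase.

Last comes the height of the climb. Level after level on the same structures (the saddle point and the minima on both sides, from B3LYP-D3(BJ)/def2-SVP), the barrier in free energy (harmonic, 1 atm) above the minimum at the reactant end of the path in the gas phase reads 42.1 kcal/mol at B3LYP-D3(BJ)/def2-SVP, 39.8 kcal/mol at B3LYP/6-31G(d), 36.8 kcal/mol at B3LYP-D3(BJ)/def2-TZVP, 49.8 kcal/mol at PBE0-D3(BJ)/def2-SVP and 38.9 kcal/mol at ωB97M-V/def2-TZVP. The blind forecast of 33.0 kcal/mol for the barrier in free energy (harmonic, 1 atm) above the minimum at the reactant end of the path at ωB97M-V/def2-TZVP//B3LYP-D3(BJ)/def2-SVP in the gas phase was 5.9 kcal/mol too low.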